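`C[c:6]1[n:3][n:2][n:7](-c2cccc(-c3cc(F)cc(F)c3)c2)[n:8]1`

C6-N3 and N7-N2 are the two bonds that have to break in `C[c:6]1[n:3][n:2][n:7](-c2cccc(-c3cc(F)cc(F)c3)c2)[n:8]1>>C[C:6]#[N+:8][N-:7]c1cccc(-c2cc(F)cc(F)c2)c1.[N:3]#[N:2]`, and no new bond has to be made between atoms that start apart.

The step drawn here, read from left to right, is a loss of dinitrogen from a 2,5-disubstituted tetrazole to a nitrile imine.

What is the reactant? It is a ring of five atoms, four of them nitrogen and one of them carbon. Going round from the carbon C6, the ring atoms are N3, N2, N7 and N8, and N8 is bonded back to C6.

What sits on this ring? C6 carries a methyl group. N7 carries a phenyl ring, and meta to N7 that phenyl ring carries a further phenyl ring, which has fluorine at both of its meta positions. N3, N2 and N8 carry no substituent.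

Where does the ring come apart? N3 and N2 are neighbours in the ring, and they are the pair that ends up as dinitrogen. C6-N3 breaks on one side of this pair and N7-N2 breaks on the other. With these two bonds gone, the ring is open, and C6, N8 and N7 remain as a chain of three atoms.

What is new in the products? C6-N8 is drawn as a triple bond in the chain, with a formal positive charge on N8 and a formal negative charge on N7. N2-N3 is drawn as a triple bond in the dinitrogen molecule, whose atoms bear no charge and no substituent. The methyl group on C6 and the two phenyl rings on N7 are drawn the same on both sides of the arrow.

Counted from the minimum at the reactant end of the path; in this class one molecule passes through the saddle point; all at B3LYP-D3(BJ)/def2-SVP, geometries and harmonic frequencies too, as an ideal gas at 298.15 K and 1 atm. A Gibbs free energy of activation adds to the electronic barrier the changes in zero-point energy, thermal enthalpy and, times minus the temperature, entropy. In electronic energy 38.8 kcal/mol, in free energy 35.5 kcal/mol: this reaction's correction comes to -3.3 kcal/mol. One molecule keeps its translation and nearly all its rotation: the entropy term alone comes to -0.3 kcal/mol. 56 reactions counted for the class: a median correction of -4.3 kcal/mol, four in five between -4.9 kcal/mol and -3.9 kcal/mol; here it lies over that range. Among these reactions a correction of -4.3 kcal/mol brought the electronic barrier to the one in free energy, within a margin of 0.6 kcal/mol, in at least four cases in five. For this reaction the median correction gives 34.5 kcal/mol, the computed barrier 35.5 kcal/mol: a gap of 1.0 kcal/mol, outside the margin.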